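On seeing `C[CH:6](N)[C:8](=O)/[N:7]=[C:9](\N)O` next to `C[CH:6](N)[C:9](N)(O)[N:7]=[C:8]=O`, the forecaster thought of a shift of a saturated carbon across a nitrogen. C6 is the carbon that bears a methyl group and an amino group. In the reactant it is bonded to the carbonyl carbon C8. In the product it is bonded to C9, the carbon that carries an amino group and a hydroxyl group. N7 links C8 and C9 on both sides of the arrow. So C6-C8 breaks, C6-C9 forms, C9 ends up with four single bonds, and C8 ends up as the middle carbon of the isocyanate group.

The forecaster reasoned that such a shift has no easy orbital pathway. It should pass through an arrangement of four centres in which C6 is partly bonded to C8 and to C9 at once. The forecaster thought that the amino group on C6 might steady some radical or cationic character there, and that the nitrogen and oxygen groups on C8 and C9 could take up the electrons set free as the old bond stretches. Even so, the forecaster argued that breaking a carbon-carbon single bond with nothing in the molecule pushing for it would keep the climb very costly. The forecaster judged that the product gains a cumulated isocyanate while giving up the conjugated carbonyl and the imine double bond. From this the forecaster inferred a step that would be close to thermoneutral or mildly uphill, and so the transition state was expected near the middle of the path. Both partial bonds were expected to be long. The breaking bond should be the slightly shorter of the two, because the forecaster thought the departing bond is the stronger one and would lag in breaking.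

Now to the computed saddle point, where the reacting atoms C6, C8, N7 and C9 form a ring of four atoms. The new bond comes first: the optimised structure has a C6-C9 distance of 2.20 Å at the transition state, set against a C6-C9 distance of 1.55 Å at the product end of the path. The blind forecast of 2.20 Å for C6-C9 at the transition state was exactly right, which counts as a hit. The old bond starts from a C6-C8 distance of 1.55 Å at the reactant end of the path, and the saddle point shows a C6-C8 distance of 2.23 Å at the transition state. On this second length, the forecast of 2.10 Å for C6-C8 was 0.13 Å too short, which counts as a hit.

How much bonding is left at these distances? A word on definitions is needed here: charges are IAO charges and bond orders are Wiberg bond orders in the IAO basis, at B3LYP-D3(BJ)/def2-SVP. The migrating carbon is tied to its two partners by C6-C9 with a bond order of 0.33 at the transition state and C6-C8 with a bond order of 0.27. Along the nitrogen bridge stand C8-N7 with a bond order of 1.59 and C9-N7 with a bond order of 1.02. In terms of progress, C6-C9 has covered 35% of the way to its product bond order, while C6-C8 has covered 71% of the way to its product bond order. The forecaster's guess that C6-C8 would lag in breaking does not hold. Averaged, the two forming and breaking bonds have made 53% of their change in bond order on average. As to where the saddle point lies on the path, the blind forecast that the transition state would be central holds: this is a central transition state.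

What remains is the cost in energy. For everything that comes next, the level is ωB97M-V/def2-TZVP//B3LYP-D3(BJ)/def2-SVP in the gas phase and the energies are given in electronic energy, unless something else is named; a barrier is counted from the minimum at the reactant end of the path. Between its two ends the step has a 6.6 kcal/mol reaction energy in electronic energy between the minima at the two ends of the path at ωB97M-V/def2-TZVP//B3LYP-D3(BJ)/def2-SVP in the gas phase. The climb itself was evaluated with three functionals, beginning with a 70.6 kcal/mol barrier in electronic energy above the minimum at the reactant end of the path at B3LYP-D3(BJ)/def2-SVP in the gas phase. Next comes a 71.7 kcal/mol barrier in electronic energy above the minimum at the reactant end of the path at M06-2X/def2-TZVP//B3LYP-D3(BJ)/def2-SVP in the gas phase. The third evaluation yields a 71.5 kcal/mol barrier in electronic energy above the minimum at the reactant end of the path at ωB97M-V/def2-TZVP//B3LYP-D3(BJ)/def2-SVP in the gas phase. For this height, the blind forecast of 58.0 kcal/mol for the barrier in electronic energy above the minimum at the reactant end of the path at ωB97M-V/def2-TZVP//B3LYP-D3(BJ)/def2-SVP in the gas phase was 13.5 kcal/mol too low.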